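For the step `N[CH:3]1C[CH:9]1[NH2:5].[NH:8]=[CH2:4]>>[H]/[N:5]=[CH:9]/C[CH:3](N)[CH2:4][NH2:8]`, how far apart do the barriers at two levels of theory lie, does this step go with its class, and what is to be allowed for on a next step of the class? As drawn, C3 and C9 each carry an amino group, the one on C9 having N5 as its nitrogen, and the two carbons are neighbours in a cyclopropane, joined directly and also through an unlabelled methylene carbon. That ring has three atoms. N5 carries two hydrogens, and H5 is the one that moves. The partner is methanimine: C4 is a methylene carbon, N8 carries one hydrogen, and a double bond joins the two. Steps of two public data sets, computed anew, with the same pattern of forming, breaking and order-changing bonds between the same elements make up its class.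

Two bonds form and two break. C3-C9 breaks, which opens the cyclopropane, and C3-C4 forms, which joins the imine carbon to the ring carbon bearing the unlabelled amino group. N5-H5 breaks and N8-H5 forms, so H5 passes from the nitrogen on the ring to the nitrogen of the imine. C9-N5 rises to a double bond and C4-N8 drops to a single bond. At the saddle point the reacting atoms C3, C4, N8, H5, N5 and C9 form a ring of six atoms. The product is an open chain with a new imine at its one end and a new amino group at its other: C9 bears one hydrogen and N5 one hydrogen, N8 bears two hydrogens on the methylene carbon C4, and C3 bears its amino group, one hydrogen, C4 and the methylene carbon that is now the sole link to C9.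

Counted from the separated molecules: electronic energies, gas phase, geometries from B3LYP-D3(BJ)/def2-SVP throughout. Between M06-2X/def2-TZVP and ωB97M-V/def2-TZVP this step's barrier moves by +0.7 kcal/mol: from 45.5 kcal/mol to 46.2 kcal/mol. The class's own record, 88 steps computed alike: a median move of +1.9 kcal/mol, eight of ten from +0.4 kcal/mol to +2.6 kcal/mol: this step lies inside that span. The barrier at M06-2X/def2-TZVP with the class's median added came within 1.5 kcal/mol of the barrier at ωB97M-V/def2-TZVP in eight of ten or more of these steps: allow for as much on a next step of the class. For this step too the sum came within the allowance: 47.4 kcal/mol, 1.2 kcal/mol from its barrier at ωB97M-V/def2-TZVP; without the median added the miss is 0.7 kcal/mol; this step is one of the 88 steps counted.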